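How far along its path does the saddle point of this step lie, and where does it stand among the steps of its class?

The enone `C[C:1](=[CH2:8])[C:7](C)=[O:5]` carries a methyl group on C1 and a methyl group on C7. Its C8 is a bare methylene end, joined to C1 by a double bond, and O5 is the carbonyl oxygen on C7, with no substituent of its own. C1-C7 is drawn as the single bond between the two double bonds. The second molecule, `C1C[CH:4]=[CH:9]O1`, is a five-membered ring with one oxygen in it. C4 and C9 are joined by the ring's double bond, and each carries one hydrogen. C9 is bonded directly to the ring oxygen, while C4 is bonded to a ring methylene, and two ring methylenes link C4 round to that oxygen. Neither molecule has a formal charge. The whole step as drawn is `C[C:1](=[CH2:8])[C:7](C)=[O:5].C1C[CH:4]=[CH:9]O1>>C[C:1]1=[C:7](C)[O:5][C@H:4]2CCO[C@H:9]2[CH2:8]1`.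

As drawn, from left to right, this step is a hetero-Diels-Alder reaction of a heterodiene with an alkene.

The heterodiene `[CH2:8]=[C:1](C)[C:7](C)=[O:5]` supplies the chain C8, C1, C7, O5, with C8 and O5 as its ends, and the alkene `[CH:4]1=[CH:9]OCC1` supplies C9 and C4. Two bonds form: C8-C9 joins the methylene end to the carbon that bears the ring oxygen, and O5-C4 joins the carbonyl oxygen to the carbon that bears the ring methylene. Within the chain, C8-C1 drops to a single bond, C7-O5 drops to a single bond and C1-C7 rises to a double bond. In the alkene, C9-C4 drops to a single bond. No atom leaves either molecule.

The product `C[C:1]1=[C:7](C)[O:5][C@H:4]2CCO[C@H:9]2[CH2:8]1` has a new six-membered ring, running C1, C7, O5, C4, C9, C8, and this ring shares the C9-C4 bond with the five-membered ring of the second molecule. The two methyl groups now stand on the ring double bond between C1 and C7, with O5 on C7. C8 stays a methylene, now in the ring between C1 and C9. The drawing gives C4 and C9 a defined stereochemistry.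

At the saddle point the reacting atoms form a ring of six atoms, and the shape is endo.

A bond's progress is the share made of its change in Wiberg bond order from end to end of the path; the energies, electronic, in the gas phase, at B3LYP-D3(BJ)/def2-SVP, count from the complex of the two partners. The barrier comes to 28.2 kcal/mol, the reaction energy to -20.7 kcal/mol. At the saddle point C8-C9 measures 2.00 Å (bond order 0.47) and O5-C4 measures 2.17 Å (bond order 0.29). At the saddle point the two forming bonds have come 39% of their way on the mean; its class, 165 steps computed alike, has a median of 35%, with eight of ten from 28% to 42%: this step lies inside that span. Halved at the median of their reaction energies, -29.0 kcal/mol, these steps show a median of 30% at the saddle points of the more downhill half and of 39% in the other half: in this class the bonds have come less far at the saddle points of the more downhill steps; this step is of the less downhill half. Beside two other classes computed alike, from the most downhill on, each with its median reaction energy and the median of how far the bonds have come at its saddle points: an allylboration of an aldehyde, 67 steps: -36.4 kcal/mol, 38%; this step's class, 165 steps: -29.0 kcal/mol, 35%; a Diels-Alder reaction of an azine with an alkene, 210 steps: -7.0 kcal/mol, 42%. In 63 of every 100 steps of this step's class the bond that stands in C8-C9's place is further along at the saddle point than the one in O5-C4's, in 0 the other way round; in 37 the two are level or no call can be made; in this step C8-C9 is the further along. On a next step of this step's class allow for 7 points to either side of the class's median: eight of ten or more of its steps lie within that; less far the more downhill that next step is. At the more reliable ωB97M-V/def2-TZVP the median reaction energy for the Diels-Alder reaction of an azine with an alkene would be about -13 kcal/mol in place of -7.0 kcal/mol.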